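The question is how diazomethane, `[CH2:9]=[N+:1]=[N-:5]`, adds across the ring double bond of `CC(C)O[C:8]1=[CH:2]CCC1`, and how the two possible paths compare.

Begin with the groups on the reacting atoms. In the alkene, C8 and C2 are joined by the double bond, and both belong to a five-membered carbon ring. C8 carries the isopropoxy group through its oxygen and has no hydrogen. C2 carries one hydrogen. In diazomethane, C9 is the methylene end, N1 is the central atom with a formal positive charge, and N5 is the terminal atom with a formal negative charge. Each end of this chain must bond to one alkene carbon, so C9, N1, N5, C8 and C2 close a new ring.

There are two ways to pair these ends. One is `[CH2:9]=[N+:1]=[N-:5].CC(C)O[C:8]1=[CH:2]CCC1>>CC(C)O[C@:8]12CCC[C@H:2]1[CH2:9][N:1]=[N:5]2`: here C9-C2 and N5-C8 form, and the product has C8 bonded to the oxygen and to N5. The other is `[CH2:9]=[N+:1]=[N-:5].CC(C)O[C:8]1=[CH:2]CCC1>>CC(C)O[C@@:8]12CCC[C@@H:2]1[N:5]=[N:1][CH2:9]2`: here C9-C8 and N5-C2 form, and the product has C8 bonded to the oxygen and to C9. On each path C9-N1 drops to a single bond, and the bond between C8 and C2 drops to a single bond as well.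

Three questions are open. How far have the new bonds come at each transition state? How high is each barrier? Can the calculation put one path ahead of the other?

Bond orders are Wiberg bond orders in the IAO basis, at B3LYP-D3(BJ)/def2-SVP.

Take the path that joins N5 to C8. At its saddle point the reacting atoms form a ring of five atoms, and the optimised structure shows C9-C2 at 2.23 Å and N5-C8 at 2.40 Å at the transition state of the isopropoxy-bearing carbon at nitrogen path. C9-C2 has made 35% of its change in bond order, and N5-C8 has made 26% of its change in bond order.

Now take the path that joins N5 to C2. The reacting atoms again form a ring of five atoms, and the optimised structure has C9-C8 at 2.21 Å and N5-C2 at 2.28 Å at the transition state of the isopropoxy-bearing carbon at carbon path. C9-C8 has made 37% of its change in bond order, and N5-C2 has made 31% of its change in bond order.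

Next come the barriers. What follows is electronic energy at ωB97M-V/def2-TZVP on geometries from B3LYP-D3(BJ)/def2-SVP in the gas phase, with each barrier counted from the separated molecules, wherever nothing else is named. Side by side, the barrier in electronic energy above the separated molecules at ωB97M-V/def2-TZVP//B3LYP-D3(BJ)/def2-SVP in the gas phase on the isopropoxy-bearing carbon at nitrogen path, 21.1 kcal/mol, and that on the isopropoxy-bearing carbon at carbon path, 21.9 kcal/mol, are about the same. As a gap, the barrier in electronic energy above the separated molecules at ωB97M-V/def2-TZVP//B3LYP-D3(BJ)/def2-SVP in the gas phase of the isopropoxy-bearing carbon at carbon path and that of the isopropoxy-bearing carbon at nitrogen path lie 0.8 kcal/mol apart, which counts as about the same.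

That brings the answer to the third question: the isopropoxy-bearing carbon at nitrogen path and the isopropoxy-bearing carbon at carbon path lie too close to name a winner.

Where do the saddle points stand along their paths? The transition state is early in both paths.

What separates the two products, with their different placements of the oxygen-bearing carbon? In the calculation, the reaction energy in electronic energy between the separate, relaxed molecules of the two sides at ωB97M-V/def2-TZVP//B3LYP-D3(BJ)/def2-SVP in the gas phase on the isopropoxy-bearing carbon at carbon path, -35.2 kcal/mol, is higher than that on the isopropoxy-bearing carbon at nitrogen path, -39.0 kcal/mol.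

One question remains: how does the pair of barriers look on the energies of the geometry optimisation itself? There, the barrier in electronic energy above the separated molecules at B3LYP-D3(BJ)/def2-SVP in the gas phase on the isopropoxy-bearing carbon at carbon path, 17.9 kcal/mol, is higher than that on the isopropoxy-bearing carbon at nitrogen path, 16.4 kcal/mol.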